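What can be read off the drawings before any energy is known? The diazo compound `CC(=O)[CH:5]=[N+:7]=[N-:4]` carries an acetyl group and one hydrogen on C5, and C5 is tied through N7 to the terminal nitrogen N4. The alkene `CS(=O)(=O)[C:2](C)=[CH2:6]` bears a methylsulfonyl group and a methyl group on C2, while C6 is a plain methylene end. In the product `CC(=O)[C@H:5]1[N:7]=[N:4][CH2:6][C@:2]1(C)S(C)(=O)=O` two new bonds appear: C5-C2 forms and N4-C6 forms, so a ring of five atoms closes. C2 ends up with four non-hydrogen neighbours.

How high would one place the climb from this alone? The forecaster reasoned that the sulfonyl group should make the alkene a willing partner for the diazo carbon. It thought that pairing C5 with the fully substituted C2 should cost something and that this cost would outweigh the help from the sulfonyl group. For the reaction energy the forecaster expected a strongly negative value, since two sigma bonds would replace weaker pi bonding. It reasoned that the quaternary centre and the lost stabilisation of the dipole should temper that value somewhat.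

Which barrier is meant has to be fixed before any number is quoted: what follows is electronic energy at ωB97M-V/def2-TZVP on geometries from B3LYP-D3(BJ)/def2-SVP in the gas phase wherever nothing else is named, with each barrier counted from the separated molecules. On that footing the saddle point, with its five reacting atoms in a ring and the acetyl carbonyl group s-cis to the C5-N7 bond, lies at a 14.1 kcal/mol barrier in electronic energy above the separated molecules at ωB97M-V/def2-TZVP//B3LYP-D3(BJ)/def2-SVP in the gas phase. On the height of the climb, the blind forecast of 17.0 kcal/mol for the barrier in electronic energy above the separated molecules at ωB97M-V/def2-TZVP//B3LYP-D3(BJ)/def2-SVP in the gas phase came out 2.9 kcal/mol too high. The other end of the step comes out as a -31.9 kcal/mol reaction energy in electronic energy between the separate, relaxed molecules of the two sides at ωB97M-V/def2-TZVP//B3LYP-D3(BJ)/def2-SVP in the gas phase. The blind forecast of -33.0 kcal/mol for the reaction energy in electronic energy between the separate, relaxed molecules of the two sides at ωB97M-V/def2-TZVP//B3LYP-D3(BJ)/def2-SVP in the gas phase came out 1.1 kcal/mol too low, which counts as a hit.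

Is the bare electronic number the whole of it? Zero-point energy is the vibrational energy that a molecule keeps even in its lowest state. With that term included, going from electronic energy to electronic energy with zero-point energy at B3LYP-D3(BJ)/def2-SVP in the gas phase raises the barrier, counted from the separated molecules, by 1.9 kcal/mol. What does the thermal part do to the enthalpy? The computed frequencies say that going from electronic energy to enthalpy at B3LYP-D3(BJ)/def2-SVP in the gas phase moves the barrier, counted from the separated molecules, by 0.9 kcal/mol, which counts as about the same, and the result is a 15.0 kcal/mol barrier in enthalpy above the separated molecules at ωB97M-V/def2-TZVP//B3LYP-D3(BJ)/def2-SVP in the gas phase. Next comes the free energy, where going from electronic energy to free energy (harmonic, 1 atm) at B3LYP-D3(BJ)/def2-SVP in the gas phase raises the barrier, counted from the separated molecules, by 16.5 kcal/mol. Does the handling of the softest vibrations matter? With them treated separately the calculation finds a 30.5 kcal/mol barrier in free energy (low modes after Grimme, 1 atm) above the separated molecules at ωB97M-V/def2-TZVP//B3LYP-D3(BJ)/def2-SVP in the gas phase. The remaining choice is the standard state, and with it changed the same saddle point stands at a 28.6 kcal/mol barrier in free energy (low modes after Grimme, 1 M) above the separated molecules at ωB97M-V/def2-TZVP//B3LYP-D3(BJ)/def2-SVP in the gas phase.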